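Which bonds have to be made and broken in `COC/[N:8]=[CH:9]/[N-:3][N+:2]#[C:6]C>>COC[n:8]1[c:6](C)[n:2][n:3][cH:9]1`, and how large is the barrier?

As drawn, from left to right, this step is a ring closure of an N-imidoyl nitrile imine to a 4H-1,2,4-triazole.

One bond has to be made, C6-N8, and none has to be broken outright. The reactant is an open chain. N8 carries a methoxymethyl group and is double-bonded to C9, which bears one hydrogen. C9 is joined by a single bond to N3, which holds the formal negative charge. N3 is joined to N2, which holds the formal positive charge and a triple bond to C6, and C6 bears a methyl group. In the product, C6-N8 closes a five-membered ring of N8, C6, N2, N3 and C9, with both formal charges gone. N3-C9 rises to a double bond, C9-N8 drops to a single bond, and C6-N2 is drawn double.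

In this class one molecule passes through the saddle point; level, geometries and harmonic frequencies: B3LYP-D3(BJ)/def2-SVP, gas phase; both barriers count from the reactant at its lowest located minimum.

The energy that vibrations keep at absolute zero, the zero-point energy, differs between starting point and saddle point: that difference is added to the electronic barrier.

A correction of -0.5 kcal/mol leads from this step's barrier of 6.4 kcal/mol in electronic energy to 5.9 kcal/mol with zero-point energy.

The class is counted over 33 steps: their median correction is -0.5 kcal/mol, and four in five of them fall between -0.7 kcal/mol and -0.4 kcal/mol; the step told here lies inside that range.

For a further step of the class: its electronic barrier less 0.5 kcal/mol, margin 0.2 kcal/mol: enough in at least four of five counted steps.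

Checked on this step itself: 5.9 kcal/mol from the rule, 5.9 kcal/mol from the calculation, a distance of 0.0 kcal/mol, inside the margin.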